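`[CH:2](c1ccc(cc1)OCc1ccc2c(c1)=[N+]([O-])C(C)([N+]=2[O-])C)=[O:7].N1(C)[C:4]N(C(C)=C1C)C.CO`

C2-C4 and C2-O7 are the bonds to sort out in `[CH:2](c1ccc(cc1)OCc1ccc2c(c1)=[N+]([O-])C(C)([N+]=2[O-])C)=[O:7].N1(C)[C:4]N(C(C)=C1C)C.CO>>Cc1n([c:4]([C@@H:2]([O-:7])c2ccc(OCc3ccc4c(c3)=[N+]([O-])C(C)(C)[N+]=4[O-])cc2)[n+](C)c1C)C.CO`. C2-C4 forms, between the aldehyde carbon C2 and the carbene carbon C4. C2-O7 turns into a single bond. As drawn, the step is an addition of an N-heterocyclic carbene to an aldehyde, with methanol beside the oxygen.

Now the groups on the reacting atoms. C2 carries a hydrogen and a benzene ring, and an ether oxygen stands opposite C2 on that ring. A methylene links this oxygen to a fused ring system with two nitrogen-oxygen groups, each nitrogen drawn positive and each oxygen negative. C4 stands between two nitrogens, each with a methyl group. On the right of the arrow, O7 bears a formal negative charge, a nitrogen next to C4 bears a formal positive charge, and C2 is a stereocentre. The methanol appears unchanged on both sides as drawn.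

Note for later: Wiberg bond orders come from GFN2-xTB. How long is C2-C4 in the transition structure, and how much bond is there? How much double-bond character does C2-O7 keep in that picture? The calculation gives C2-C4 at 2.21 Å in the transition structure, with C2-C4 with a bond order of 0.30. On the carbonyl side the same structure has C2-O7 with a bond order of 1.62. The new bond appears as C2-C4 measuring 1.54 Å at the end of the path.

What is the barrier, and where does the step finish? For the energies: counting starts at the minimum at the start of the path, in gas-phase electronic energy; at the reactant end the molecules lie together as one complex. Behind energies and structures stands the neural network potential OrbMol v2. The potential was trained to match ωB97M-V/def2-TZVPD. A small network trained on related steps at the potential's target DFT level corrected the electronic energies. The calculation gives a barrier of 7.9 kcal/mol. The step comes out with a -4.2 kcal/mol reaction energy from the first minimum to the last, the products staying together as one complex. The start is one located arrangement of the partners, in one conformer, which need not be the lowest. A hydrogen bond that is not drawn joins a hydroxyl hydrogen of the methanol to O7 at all three points.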